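In the reaction `CC[S@:6](=O)[O:2][CH2:4][C:3]#[C:5]c1cccc(C#N)c1>>CC[S:6](=O)(=[O:2])[C:5](c1cccc(C#N)c1)=[C:3]=[CH2:4]`, the sulfur S6 on the left carries an ethyl group and a doubly bonded oxygen besides O2, and it is drawn with a defined configuration; O2 links it to the methylene carbon C4, C4 stands on the alkyne carbon C3, and the other alkyne carbon, C5, bears a phenyl ring with a cyano group meta to the point of attachment.

The step drawn here, read from left to right, is a [2,3] rearrangement of a propargyl sulfinate to an allenyl sulfone.

On the left stands the sulfinate, an open chain in which S6, O2, C4, C3 and C5 run in sequence, with sulfur at one end and the aryl-bearing alkyne carbon at the other. On the right stands the allenyl sulfone, in which S6 is bonded to two doubly bonded oxygens, the ethyl group and C5, and is drawn with no defined configuration. The new bond on the product side is C5-S6, which joins the two ends of that chain. The bond that is gone is C4-O2, and C4 has no oxygen partner in the product. O2-S6 rises to a double bond, which makes O2 a sulfonyl oxygen with S6 as its one neighbour. C3-C4 rises to a double bond, and C5-C3, drawn triple in the reactant, is drawn double in the product. C3 is the central carbon of the allene, bonded to C4 and C5 alone. C4 is the methylene end of the allene. C5 is its other end, and it bears the cyanophenyl ring and the sulfonyl sulfur.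

Each reaction energy is taken between the reactant and the product, each at its lowest located minimum; the comparison is of electronic energies in the gas phase; the two levels differ in how the energy is computed, not in the structures: the geometries are those of B3LYP-D3(BJ)/def2-SVP. This step's reaction energy reads -8.0 kcal/mol at M06-2X/def2-TZVP and -11.7 kcal/mol at ωB97M-V/def2-TZVP: the reaction energy shifts by -3.7 kcal/mol. In this class, with 85 steps counted, the median shift is -3.1 kcal/mol and eight of ten fall between -3.6 kcal/mol and -2.5 kcal/mol; this step, not one of those counted, lies under that span. With a further step of this class in hand, the class's rule gives that step's reaction energy at ωB97M-V/def2-TZVP as the one at M06-2X/def2-TZVP less 3.1 kcal/mol; 0.6 kcal/mol is the margin, as far as that span reaches from the median; the margin is on the shift between the two levels alone, not on how accurate either level is. This step by the rule: -8.0 kcal/mol less 3.1 kcal/mol comes to -11.1 kcal/mol, against -11.7 kcal/mol at ωB97M-V/def2-TZVP, a gap of 0.6 kcal/mol, inside the margin; without the median shift the two values lie 3.7 kcal/mol apart; since the margin is the span's longer side, a step beyond the end nearer the median can still lie inside it.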